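`CC(=O)[N-:1][N+:6](C)=[CH2:4].O=[N+]([O-])[CH:8]=[CH2:5]>>CC(=O)[N:1]1[N:6](C)[CH2:4][CH2:5][C@H:8]1[N+](=O)[O-]`

`CC(=O)[N-:1][N+:6](C)=[CH2:4].C[CH:8]=[CH2:5]>>CC(=O)[N:1]1[N:6](C)[CH2:4][CH2:5][C@H:8]1C`

One class holds both reactions shown: taken from left to right as drawn, either one is a 1,3-dipolar cycloaddition of an azomethine imine to an alkene.

The nitro member and the methyl member share one azomethine imine on the left-hand side: N1 carries the acetyl group and a negative charge, N6 carries a methyl group and a positive charge, and N6 is double-bonded to the methylene carbon C4. Beside it stands an alkene whose methylene end, C5, is double-bonded to C8. The right-hand side of each reaction is one molecule, a five-membered ring with two nitrogens side by side. Its atoms run N1, N6, C4, C5, C8 and back to N1. Two bonds form: C4-C5 and N1-C8. C4-N6 drops to a single bond, and so does C5-C8. The charges drawn on N1 and N6 are gone on the right-hand side. The one group that changes is the one on C8: a nitro group in the nitro member, a methyl group in the methyl member. On the left-hand side it sits on an alkene carbon; on the right-hand side it sits on a ring carbon bonded to N1. Either way, the group stands directly on an atom whose bonds change.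

A difference of 1.0 kcal/mol or less is too close to call; above that, the lower reaction energy is the more negative or less positive one; the level B3LYP-D3(BJ)/def2-SVP and the gas phase are common to the four reaction energies; for both members the reaction energy is taken between the separate, relaxed molecules of the two sides, right-hand side less left-hand side; the same structures, optimised at B3LYP-D3(BJ)/def2-SVP, are used for both kinds of energy, and the harmonic frequencies come from that level; each free energy is that of ideal gases at 1 atm and 298.15 K; where two molecules become one, the free motion of two is traded for vibration in one, and the entropy so lost puts the reaction energy in free energy above the electronic one. The reaction energies in electronic energy are -50.7 kcal/mol (the nitro member) and -49.0 kcal/mol (the methyl member); the two differ by 1.7 kcal/mol, with the nitro member the lower. For the reaction energy in free energy the calculation returns -31.8 kcal/mol for the nitro member and -30.3 kcal/mol for the methyl member; the nitro member's reaction energy is the lower of the two, by 1.5 kcal/mol. The difference, the methyl member's reaction energy less the nitro member's, is itself a reaction energy: that of a formal exchange, the methyl member's reaction run forwards and the nitro member's run backwards. As the kind of energy changes, the nitro member's reaction energy shifts by +18.9 kcal/mol, the methyl member's by +18.7 kcal/mol; the difference was +1.7 kcal/mol and becomes +1.5 kcal/mol: a change of 0.2 kcal/mol. For 113 pairs from 146 reactions of the class, 0.6 kcal/mol is the median size of a difference's change, 18.5 kcal/mol that of a reaction energy's shift; in eight pairs out of ten the change is 1.0 kcal/mol or less; of 82 pairs with a lower member in electronic energy, that member is still the lower in free energy in 72, the other one in none, and the call is too close in 10; this pair was itself counted. If a further pair from the class is to be judged, no correction is applied: the difference in electronic energy is taken over in free energy, and eight times out of ten that misses by 1.0 kcal/mol or less; of the 82 ranked pairs the ranking survives in 72; one reaction energy alone shifts by 18.5 kcal/mol in the median, at least double the 0.6 kcal/mol of a difference; the counts compare one setting with the other and give no verdict on the harmonic treatment. The rule, applied to this pair, misses by 0.2 kcal/mol, within the 1.0 kcal/mol allowed; and the nitro member keeps the lower reaction energy from electronic energy to free energy.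

How often such an estimate holds was counted on some computed cases of the class; for further cases it may hold less often.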